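Let us start with what stands on the board. The nitrone `[CH2:5]=[N+:2]([O-:1])CC` has three atoms in its reacting unit: O1, N2 and C5. N2 carries the ethyl group and the formal plus charge, O1 carries the formal minus charge, and C5 carries two hydrogens. Across from it we draw the cyclopropene `[CH:7]1=[CH:6]C1`. Its double bond joins C6 and C7, each with one hydrogen, and the third atom of the ring is a methylene group bonded to both. Beyond hydrogen, no substituent stands on C5, C6 or C7.

Now we connect the two partners, as in `CC[N+:2](=[CH2:5])[O-:1].C1[CH:6]=[CH:7]1>>CC[N:2]1[CH2:5][C@H:6]2C[C@H:7]2[O:1]1`. C5-C6 forms and O1-C7 forms, so two new bonds join the partners and a new ring of five atoms appears. C5-N2 drops to a single bond, and C6-C7 drops to a single bond. Where do the paths part? Both make these same bonds, and they go by the names endo and exo. The endo path ends in `CCN1C[C@H]2C[C@H]2O1` and the exo path ends in `CCN1C[C@@H]2C[C@@H]2O1`. These products are mirror images, and the hand drawn is arbitrary, since each of the two paths gives both.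

What could tell the two apart? The forecaster reasoned that the two approaches would differ through the ring methylene and its contact with the dipole. The forecaster pictured bent, high-lying bonding orbitals on that methylene. Those bent bonds and the carbon-hydrogen bonds should interact favourably with the pi system of the nitrone in the endo approach. The methylene should gain nothing in the exo approach. The forecaster thought that the ethyl group could rotate out of the way in either orientation. The forecaster expected that the endo path would have the lower barrier.

The level is ωB97M-V/def2-TZVP//B3LYP-D3(BJ)/def2-SVP in the gas phase and the energies are given in electronic energy, unless something else is named; a barrier is counted from the separated molecules. Now the two barriers. The blind forecast that the endo path would have the lower barrier does not hold: the barrier in electronic energy above the separated molecules at ωB97M-V/def2-TZVP//B3LYP-D3(BJ)/def2-SVP in the gas phase on the exo path, 5.9 kcal/mol, and that on the endo path, 6.5 kcal/mol, are about the same. We write the gap beside them on the board: the barrier in electronic energy above the separated molecules at ωB97M-V/def2-TZVP//B3LYP-D3(BJ)/def2-SVP in the gas phase of the endo path and that of the exo path lie 0.6 kcal/mol apart, which counts as about the same. The exo path and the endo path lie too close to name a winner.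

What do the two transition states look like? Bond orders are Wiberg bond orders in the IAO basis and charges are IAO charges, at B3LYP-D3(BJ)/def2-SVP. The transition state is early in both paths. We take the two forming bonds on each path in turn. In the endo structure, C5-C6 and O1-C7 are about equally far along at the endo transition state. Turning to the exo structure, C5-C6 and O1-C7 are about equally far along at the exo transition state. Next we set the two structures against each other as wholes. The two paths are about the same in the mean share of their change in bond order that the two forming bonds have made, the charge on C5, the charge on O1, the charge on C6, the charge on C7 and the synchronicity, all at the transition state.

We go on to the products, where the ring of three atoms stays in place, fused to the new ring of five atoms at C6 and C7. The reaction energy in electronic energy between the separate, relaxed molecules of the two sides at ωB97M-V/def2-TZVP//B3LYP-D3(BJ)/def2-SVP in the gas phase on the exo path, -58.9 kcal/mol, and that on the endo path, -58.9 kcal/mol, are about the same.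

One more pair of numbers goes on the board, from the method that gave us the geometries. The barrier in electronic energy above the separated molecules at B3LYP-D3(BJ)/def2-SVP in the gas phase on the exo path, 1.6 kcal/mol, and that on the endo path, 1.9 kcal/mol, are about the same.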